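`CC[c:4]1o[cH:3][cH:9][cH:1]1.NC(=O)[CH:2]=[CH2:7]>>CC[C@:4]12O[C@H:3]([CH:9]=[CH:1]1)[CH2:7][C@H:2]2C(N)=O`

`CO[c:4]1o[cH:3][cH:9][cH:1]1.NC(=O)[CH:2]=[CH2:7]>>CO[C@@:4]12O[C@@H:3]([CH:9]=[CH:1]1)[CH2:7][C@@H:2]2C(N)=O`

As drawn, from left to right, either reaction is a Diels-Alder reaction.

One group separates the two reactions: the ethyl member carries an ethyl group on C4 of the furan, and the methoxy member carries a methoxy group on that same carbon. Everything else in the drawings is the same, except that the products are drawn with opposite handedness, which is arbitrary, as each reaction gives both enantiomers. Each furan is a five-membered ring of one oxygen and four carbons, C4, C1, C9 and C3, with C4 and C3 both bonded to the oxygen and a hydrogen on C3. The partner in both reactions is acrylamide, whose C2 carries the carbamoyl group and whose C7 is the methylene end of the double bond. Two new single bonds form, C4-C2 and C3-C7. C2-C7 drops to a single bond, as do C4-C1 and C9-C3, and C1-C9 rises to a double bond. No bond breaks outright. The changed group stands directly on a reacting atom: C4 is one end of the new C4-C2 bond. Each product is a six-membered carbon ring, C4, C1, C9, C3, C7 and C2, with the furan oxygen bridging C4 and C3 and the carbamoyl group on C2. The amide itself takes no part in the bond changes as drawn.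

The kind of energy and the level stay the same throughout: electronic energy, at B3LYP-D3(BJ)/def2-SVP; the two barriers have one kind of zero: the separated molecules; the geometries come from the gas phase for both media; which barrier is the lower is said only for gaps over 1.0 kcal/mol.

The ethyl member's barrier stands at 14.2 kcal/mol and the methoxy member's at 10.3 kcal/mol in the gas phase; the gap is 3.9 kcal/mol, and the lower barrier is the methoxy member's.

In a conductor-like polarizable continuum model of toluene, the ethyl member has a barrier of 14.4 kcal/mol and the methoxy member one of 11.5 kcal/mol: the methoxy member has the lower one, by 2.9 kcal/mol.

From the gas phase to the conductor-like model of toluene the ethyl member's barrier moves by +0.2 kcal/mol and the methoxy member's by +1.2 kcal/mol; the gap between the two, counted as the methoxy member's barrier less the ethyl member's, changes from -3.9 kcal/mol to -2.9 kcal/mol, by 1.0 kcal/mol.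

For the 3,493 pairs counted in this class, which 3,736 reactions make up, by size, the median move is 0.4 kcal/mol for a barrier and 0.2 kcal/mol for a gap, and eight gaps of ten move by 0.5 kcal/mol or less; counted over the 2,041 pairs whose gap is called in the gas phase: the same order in the conductor-like model of toluene in 1,891, the other order in none, too close to call in 150; this pair is one of those counted.

If a further pair of this class is in question, the gap in the gas phase stands for the gap in the conductor-like model of toluene, give or take 0.5 kcal/mol in eight cases of ten; against a gap's 0.2 kcal/mol, a barrier's own median move is 0.4 kcal/mol: twice as much or more; what is counted is how the change of medium carries through a pair, not the error of the continuum model.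

For this pair the gap's move is 1.0 kcal/mol: beyond the 0.5 kcal/mol of eight in ten; the pair's order holds: the methoxy member has the lower barrier in the gas phase and in the conductor-like model of toluene.

How often such an estimate holds was counted on some computed cases of the class; for further cases it may hold less often.

Each member's transition state is the exo one; the endo paths are not compared here.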